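Which bonds change in the reaction `CC[CH:7]=[C:4]=O.CC(C)[CH:8]=[O:9]>>CC[C@H:7]1[C:4](=O)[O:9][C@@H:8]1C(C)C`, and how high is the barrier of this step?

Two bonds have to be made: C7-C8 forms and C4-O9 forms. No bond breaks outright: C7-C4 drops to a single bond and C8-O9 drops to a single bond.

The structures show where these bonds come from. The ketene `CC[CH:7]=[C:4]=O` has a central carbon, C4, double-bonded to C7 on one side and to its oxygen on the other. C7 carries one hydrogen and the ethyl group. The aldehyde `CC(C)[CH:8]=[O:9]` has its carbonyl carbon, C8, double-bonded to O9, and C8 carries one hydrogen and the isopropyl group. Each molecule thus brings one reacting double bond: C7-C4 from the ketene and C8-O9 from the aldehyde. The other double bond of the ketene, from C4 to its oxygen, stays as it is and becomes the carbonyl group of the product.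

Now the connectivity. C7 bonds to C8 and C4 bonds to O9, so the atoms C7, C4, O9 and C8 close into a ring. The product `CC[C@H:7]1[C:4](=O)[O:9][C@@H:8]1C(C)C` is a four-membered lactone whose ring holds three carbons and one oxygen. O9 is the ring oxygen, bonded to both C4 and C8, and C4 is the lactone carbonyl carbon. The ethyl group stays on C7 and the isopropyl group stays on C8, so these two groups stand on adjacent ring atoms. Counted at the atoms, C7 goes from three neighbours to four, C8 from three to four, C4 from two to three, and O9 from one to two. C7 and C8 each bear four different groups in the product, which is drawn as one stereoisomer. No atom leaves, and the product holds every atom of both molecules. Both new bonds belong to the same step, which passes through one transition state.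

No structure was relaxed in a solvent: each number there rests on single points at the gas-phase geometries and is set against the gas phase; energies are electronic, at B3LYP-D3(BJ)/def2-SVP, the barrier counted from the complex of the two partners; 0.5 kcal/mol or less counts as about the same. For this step the calculation finds a barrier of 23.2 kcal/mol in the gas phase. In acetonitrile the conductor-like model lowers the barrier by 1.7 kcal/mol and SMD lowers it by 1.8 kcal/mol. In toluene the conductor-like model lowers the barrier by 0.8 kcal/mol and SMD lowers it by 0.8 kcal/mol. Acetonitrile leaves the barrier 0.9 kcal/mol below where toluene leaves it, both in the conductor-like model. Charges are IAO charges. The labelled atoms are C7 and C4 of the ketene and C8 and O9 of the aldehyde, and at them C7-C8 forms, C4-O9 forms, C7-C4 drops to a single bond and C8-O9 drops to a single bond. Signs aside, the labelled atoms bear 0.11 e less charge at the transition state than at the reactant end of the path. In every 100 steps computed alike whose labelled atoms bear over 0.10 e less charge, signs aside, at the transition state, acetonitrile in the conductor-like model lowers the barrier in 31, raises it in 32 and leaves it about the same in 37: this step belongs to the 31 with the lower barrier; in SMD acetonitrile lowers this step's barrier.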